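Look at the ring of five reacting atoms at the saddle point, the ring in which the bonds change in this step: `FC(F)(F)c1cccc([C:8]#[N+:7][O-:1])c1.C[C:2]#[C:9]Br>>C[c:2]1[o:1][n:7][c:8](-c2cccc(C(F)(F)F)c2)[c:9]1Br`. Which atoms are they? O1, N7 and C8 come from the molecule on the left, and C8 carries the benzene ring with its trifluoromethyl group. C2 and C9 come from the partner: C2 bears the methyl group and C9 bears the bromine. On the left, C8-N7 and C9-C2 are both drawn triple. Two bonds form, C8-C9 and O1-C2. The step drawn here, read from left to right, is a 1,3-dipolar cycloaddition of a nitrile oxide to an alkyne.

The saddle point and the minima on both sides were optimised at B3LYP-D3(BJ)/def2-SVP, and every other level you meet today is a single point on those geometries. What is open? How high is the barrier, what is the reaction energy, and how far does each number differ from level to level? The level is B3LYP-D3(BJ)/def2-SVP in the gas phase, the energies are given in electronic energy and a barrier is counted from the separated molecules, unless something else is named.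

Start with the level of the geometry, where the step has a barrier of 11.4 kcal/mol at B3LYP-D3(BJ)/def2-SVP in the gas phase, in electronic energy, above the separated molecules. Across the whole step, the calculation gives a -84.0 kcal/mol reaction energy at B3LYP-D3(BJ)/def2-SVP in the gas phase, in electronic energy, between the separate, relaxed molecules of the two sides.

Now take the basis sets, one after another. What does B3LYP-D3(BJ)/6-31G(d) give? You find a barrier of 9.4 kcal/mol at B3LYP-D3(BJ)/6-31G(d)//B3LYP-D3(BJ)/def2-SVP in the gas phase, in electronic energy, above the separated molecules. The reaction comes with a -88.2 kcal/mol reaction energy at B3LYP-D3(BJ)/6-31G(d)//B3LYP-D3(BJ)/def2-SVP in the gas phase, in electronic energy, between the separate, relaxed molecules of the two sides. Set against B3LYP-D3(BJ)/def2-SVP, B3LYP-D3(BJ)/6-31G(d)//B3LYP-D3(BJ)/def2-SVP lowers the barrier, counted from the separated molecules, by 2.0 kcal/mol; both barriers are in electronic energy in the gas phase.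

The next basis set comes with B3LYP-D3(BJ)/def2-TZVP. Here you read a barrier of 13.6 kcal/mol at B3LYP-D3(BJ)/def2-TZVP//B3LYP-D3(BJ)/def2-SVP in the gas phase, in electronic energy, above the separated molecules. For the reaction, you have a -78.6 kcal/mol reaction energy at B3LYP-D3(BJ)/def2-TZVP//B3LYP-D3(BJ)/def2-SVP in the gas phase, in electronic energy, between the separate, relaxed molecules of the two sides. Set against B3LYP-D3(BJ)/def2-SVP, B3LYP-D3(BJ)/def2-TZVP//B3LYP-D3(BJ)/def2-SVP raises the barrier, counted from the separated molecules, by 2.2 kcal/mol; both barriers are in electronic energy in the gas phase.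

Now the remaining two levels. Take B3LYP/def2-SVP: what stands there? The step has a barrier of 19.3 kcal/mol at B3LYP/def2-SVP//B3LYP-D3(BJ)/def2-SVP in the gas phase, in electronic energy, above the separated molecules. Its reaction comes with a -75.8 kcal/mol reaction energy at B3LYP/def2-SVP//B3LYP-D3(BJ)/def2-SVP in the gas phase, in electronic energy, between the separate, relaxed molecules of the two sides. Set against B3LYP-D3(BJ)/def2-SVP, B3LYP/def2-SVP//B3LYP-D3(BJ)/def2-SVP raises the barrier, counted from the separated molecules, by 7.9 kcal/mol; both barriers are in electronic energy in the gas phase.

Finally, M06-2X/6-31G(d). On the same geometries you get a barrier of 15.5 kcal/mol at M06-2X/6-31G(d)//B3LYP-D3(BJ)/def2-SVP in the gas phase, in electronic energy, above the separated molecules. The reaction carries a -90.9 kcal/mol reaction energy at M06-2X/6-31G(d)//B3LYP-D3(BJ)/def2-SVP in the gas phase, in electronic energy, between the separate, relaxed molecules of the two sides. Set against B3LYP-D3(BJ)/def2-SVP, M06-2X/6-31G(d)//B3LYP-D3(BJ)/def2-SVP raises the barrier, counted from the separated molecules, by 4.1 kcal/mol; both barriers are in electronic energy in the gas phase.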